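The forecaster thought first of a ring of bond changes when it saw this reaction: `CC[C@@H:1](C)[NH:4][CH:5]=[O:6]>>[O+:6]#[C-:5].[H]/[N:4]=[C:1](/C)CC.[H][H]`.

What do the drawn structures fix? C1 carries H1, a methyl group and an ethyl group, and it is bonded to N4. N4 keeps its own hydrogen and is bonded to C5, which carries H5 and a double bond to O6. On the right of the arrow stand three separate molecules. C5 and O6 end as carbon monoxide, H1 and H5 end as a hydrogen molecule, and C1 and N4 stay in an imine with its ethyl and methyl groups. So C1-H1, C5-H5 and N4-C5 break, H1-H5 forms, C1-N4 rises to a double bond, and C5-O6 rises to a triple bond.

Which atoms should make up the ring? The forecaster pictured a ring of five atoms: H1, C1, N4, C5 and H5.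

What should such a step cost? The forecaster reasoned that nothing polar would assist it. It argued that the amide link would have to be given up. It also reasoned that two strong carbon-hydrogen bonds would have to break, and mistakenly counted only a hydrogen-hydrogen bond and an imine double bond as gained, though C5-O6 also rises to a triple bond. The two hydrogens would have to approach each other while still attached to atoms not bonded to each other, and the forecaster judged that to be costly as well. From these costs the forecaster inferred a figure for the barrier.

What should the transition state look like? The forecaster reasoned that the three products would lie well above the reactant in energy. It expected the transition state to resemble them. H1-H5 should be nearly formed at that point. C1-H1 should be substantially stretched, and N4-C5 should be long too. The forecaster concluded that the transition state would be late.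

Now to the calculation, and to the energies first. Unless something else is named, an energy here is an electronic energy at ωB97M-V/def2-TZVP on geometries from B3LYP-D3(BJ)/def2-SVP in the gas phase, and a barrier is counted from the minimum at the reactant end of the path.

How high is the climb? On the geometries optimised at B3LYP-D3(BJ)/def2-SVP, the saddle point's and those of the minima on both sides, the barrier in electronic energy above the minimum at the reactant end of the path in the gas phase comes to 82.4 kcal/mol at B3LYP-D3(BJ)/def2-SVP, 85.4 kcal/mol at M06-2X/def2-TZVP and 84.6 kcal/mol at ωB97M-V/def2-TZVP. The blind forecast of 78.0 kcal/mol for the barrier in electronic energy above the minimum at the reactant end of the path at ωB97M-V/def2-TZVP//B3LYP-D3(BJ)/def2-SVP in the gas phase lies 6.6 kcal/mol under the calculated value.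

Where does the path end? The step carries a reaction energy in electronic energy between the minima at the two ends of the path at ωB97M-V/def2-TZVP//B3LYP-D3(BJ)/def2-SVP in the gas phase that comes to 40.1 kcal/mol.

What happens to the new bond between the two hydrogens? It ends with an H1-H5 distance of 0.76 Å at the product end of the path, and the saddle point of the path has an H1-H5 distance of 0.90 Å at the transition state. The forecast of 0.95 Å for H1-H5 is 0.05 Å longer than the calculated value and counts as a hit.

What of the bond that H1 gives up? The path begins with a C1-H1 distance of 1.10 Å at the reactant end of the path and arrives at a C1-H1 distance of 1.72 Å at the transition state. The forecast of 1.45 Å for C1-H1 is 0.27 Å shorter than the calculated value.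

The two bonds at C5 come next. The formyl hydrogen starts from a C5-H5 distance of 1.12 Å at the reactant end of the path and stands at a C5-H5 distance of 1.61 Å at the transition state. The link to nitrogen starts from an N4-C5 distance of 1.36 Å at the reactant end of the path and stands at an N4-C5 distance of 1.78 Å at the transition state.

How do the two migrating hydrogens carry charge? The charges are IAO charges and the bond orders are of Wiberg's kind, in the IAO basis, at B3LYP-D3(BJ)/def2-SVP. The path begins with H1 with a charge of 0.12 e at the reactant end of the path and reaches H1 with a charge of -0.07 e at the transition state. For the formyl hydrogen it begins with H5 with a charge of 0.08 e at the reactant end of the path and reaches H5 with a charge of 0.05 e at the transition state.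

How many stages does the path have? Along the path the bonds change in one stage. Along the path C1-H1 and H1-H5 change together, and along the path C1-H1 and C5-H5 change together.

How far has each bond come at the saddle point? The bond orders there are H1-H5 with a bond order of 0.60 at the transition state, C5-H5 with a bond order of 0.30 and C1-H1 with a bond order of 0.25. Beside them stand N4-C5 with a bond order of 0.61, C5-O6 with a bond order of 2.20 and C1-N4 with a bond order of 1.47. H1-H5 has made 61% of its change in bond order, and C5-H5 has made 66% of its change in bond order. C1-H1 has made 73% of its change in bond order, and N4-C5 has made 52% of its change in bond order. On average the four forming and breaking bonds stand at 63% of their change in bond order, with a synchronicity of 0.93 at the transition state.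

That leaves the position of the saddle point along the path: the blind forecast that the transition state would be late holds: this is a late transition state.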